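What the forecaster could see was a pair of drawn structures, the bonds that change, and the kind of energy asked for; what it could not see was any energy, distance or bond order from the calculation. The reaction is `C[N+:3](=[CH2:5])[N-:2]C(=O)C(F)(F)F.Br[C:7]#[CH:4]>>C[N:3]1[CH2:5][CH:4]=[C:7](Br)[N:2]1C(=O)C(F)(F)F`. To fix the names, partner A is `[CH2:5]=[N+:3](C)[N-:2]C(=O)C(F)(F)F`, which bears N2, N3 and C5, and partner B is `[CH:4]#[C:7]Br`, which bears C4 and C7. In partner A the formally positive N3 carries a methyl group and the methylene carbon C5, and the formally negative N2 carries a trifluoroacetyl group. In partner B the bromine stands on C7, and C4 carries a hydrogen. Two bonds form, C5-C4 and N2-C7, and they close the five-membered ring of `CN1CC=C(Br)N1C(=O)C(F)(F)F`.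

The forecaster reasoned that the trifluoroacetyl group would draw electron density away from N2 and thereby stabilise partner A before it reacts. It thought that bromine would do little to activate the alkyne. From a stabilised dipole and an unactivated alkyne the forecaster inferred that the barrier should lie somewhat above that of an unstabilised relative. For the geometry, the forecaster argued that C5 would carry the largest donor coefficient (a mistake, since in an azomethine imine such as partner A it lies on the terminal nitrogen, N2) and that C4 would carry the larger acceptor coefficient. The carbon-carbon contact was therefore expected to be the tighter of the two at the saddle point. The nitrogen-carbon contact, between an acylated nitrogen and a halogen-bearing carbon, was expected to remain the longer one. On the position of the saddle point the forecaster weighed its guessed barrier against a ring closure that should release much energy. It judged that the forming distances would remain beyond their final values and that the alkyne would be only slightly bent, and it concluded that the transition state should be central.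

The calculation locates one saddle point, characterised by a single imaginary frequency of 380i cm-1. The optimised structure has a C5-C4 distance of 2.12 Å at the transition state, and the forecast of 2.15 Å for C5-C4 came out 0.03 Å too long, which counts as a hit. For reference, the same contact ends as a C5-C4 distance of 1.51 Å at the product end of the path. The other forming bond appears in the saddle-point geometry with an N2-C7 distance of 2.59 Å at the transition state; here the forecast of 2.40 Å for N2-C7 came out 0.19 Å too short. That bond finishes with an N2-C7 distance of 1.42 Å at the product end of the path.

The energies need a convention: unless something else is named, an energy here is an electronic energy at ωB97M-V/def2-TZVP on geometries from B3LYP-D3(BJ)/def2-SVP in the gas phase, and a barrier is counted from the separated molecules. The choice of functional and basis set leaves its mark on the computed height, for with the saddle point and the minima on both sides kept as optimised at B3LYP-D3(BJ)/def2-SVP, the barrier in electronic energy above the separated molecules in the gas phase comes to 7.3 kcal/mol at B3LYP-D3(BJ)/def2-SVP, 9.3 kcal/mol at PBE0-D3(BJ)/def2-TZVP, 11.3 kcal/mol at ωB97X-D/def2-SVP, 14.2 kcal/mol at ωB97X-D/def2-TZVP and 12.7 kcal/mol at ωB97M-V/def2-TZVP. Between the two sides, the calculation yields a reaction energy of -60.3 kcal/mol in electronic energy between the separate, relaxed molecules of the two sides at ωB97M-V/def2-TZVP//B3LYP-D3(BJ)/def2-SVP in the gas phase. The reference value for the climb is a 12.7 kcal/mol barrier in electronic energy above the separated molecules at ωB97M-V/def2-TZVP//B3LYP-D3(BJ)/def2-SVP in the gas phase. The blind forecast of 20.0 kcal/mol for the barrier in electronic energy above the separated molecules at ωB97M-V/def2-TZVP//B3LYP-D3(BJ)/def2-SVP in the gas phase came out 7.3 kcal/mol too high.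

There remains the question of where on the path the saddle point stands. For this, bond orders are Wiberg bond orders in the IAO basis and charges are IAO charges, at B3LYP-D3(BJ)/def2-SVP. Bond by bond, C5-C4 stands at 36% of its change in bond order at the transition state, and N2-C7 stands at 15% of its change in bond order. The bonds that give up order are described by a C5-N3 bond order of 1.40 and a C4-C7 bond order of 2.49. As a summary measure, on average the two forming bonds stand at 25% of their change in bond order. Regarding position, the blind forecast that the transition state would be central does not hold: the transition state is early.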